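The cyclobutyl member is drawn as `c1ccc([C:7]2=[C:9](C3CCC3)[C:3](=[O:1])[C:5](=[O:4])[O:2]2)cc1>>[O+:4]#[C-:5].c1ccc([C:7](=[O:2])[C:9](C2CCC2)=[C:3]=[O:1])cc1`, and the methoxymethyl member as `COC[C:9]1=[C:7](c2ccccc2)[O:2][C:5](=[O:4])[C:3]1=[O:1]>>COC[C:9]([C:7](c1ccccc1)=[O:2])=[C:3]=[O:1].[C-:5]#[O+:4]`.

Taken from left to right as drawn, the one reaction is a loss of carbon monoxide from a furan-2,3-dione to an alpha-oxoketene and so is the other.

The one change between the two structures is the group on C9: a cyclobutyl ring in the cyclobutyl member, a methoxymethyl chain in the methoxymethyl member. On the left-hand side of each reaction stands a single molecule, built on a five-membered ring of O2, C5, C3, C9 and C7. C5 carries O4, C3 carries O1, C7 carries a phenyl group, and a double bond joins C7 to C9. On the right-hand side stand two molecules. One is carbon monoxide, made of C5 and O4. The other is the open-chain alpha-oxoketene, with O1, C3 and C9 in a row joined by double bonds, and with C9 also bonded to the phenyl ketone unit of C7 and O2. Two bonds break, O2-C5 and C5-C3, and the ring is gone on the right-hand side. O2-C7 rises to a double bond, and so does C3-C9. C9-C7 drops to a single bond. C5-O4 rises to a triple bond. On both sides the changed group is bonded directly to C9, an atom whose bonds to C3 and C7 change. C9 stands next to C3, one end of the lost bond C5-C3.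

The structures of reactants and products were optimised once, in the gas phase, and both media use them; only the medium changes; the reaction energies stay electronic and at B3LYP-D3(BJ)/def2-SVP; two reaction energies within 1.0 kcal/mol of each other are too close to call; otherwise the more negative one is named as the lower; a reaction energy is, for both members, the difference between the separate, relaxed molecules of the two sides, left-hand side subtracted from right-hand side.

Taken in the gas phase, the reaction energy is 24.0 kcal/mol in the cyclobutyl member's case and 25.5 kcal/mol in the methoxymethyl member's: the cyclobutyl member is lower in reaction energy by 1.5 kcal/mol.

In a conductor-like polarizable continuum model of acetonitrile, 25.5 kcal/mol is computed as the reaction energy of the cyclobutyl member, 26.5 kcal/mol as that of the methoxymethyl member; with a difference of 1.0 kcal/mol no lower member is named.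

The methoxymethyl member's reaction energy less the cyclobutyl member's equals the energy of an exchange on paper, in which the methoxymethyl member's reaction runs forwards and the cyclobutyl member's backwards.

The cyclobutyl member's reaction energy shifts by +1.5 kcal/mol between the gas phase and the conductor-like model of acetonitrile; the methoxymethyl member's shifts by +1.0 kcal/mol; with its sign, the difference is +1.5 kcal/mol before and +1.0 kcal/mol after the change, 0.5 kcal/mol apart.

Within the class (341 counted pairs from 235 reactions), this change of medium shifts a reaction energy by 1.7 kcal/mol and the difference within a pair by 0.4 kcal/mol, median sizes; in eight pairs out of ten the difference changes by at most 1.0 kcal/mol; a lower member can be named in the gas phase in 196 pairs: in the conductor-like model of acetonitrile the same member is lower in 185, the other in 1, and the call is too close in 10; this pair is part of that count.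

In the case of one more pair from this class, estimate the difference in the conductor-like model of acetonitrile by the one in the gas phase; eight times out of ten the two lie within 1.0 kcal/mol; in 185 of the 196 ranked pairs the lower member stays the same; the 0.4 kcal/mol of a difference compares with 1.7 kcal/mol for a reaction energy on its own: at least double; the accuracy of the continuum model is not what these counts test.

This pair: a change of 0.5 kcal/mol in the difference, within the 1.0 kcal/mol that covers eight pairs in ten; in the gas phase the lower reaction energy belongs to the cyclobutyl member; in the conductor-like model of acetonitrile the call is too close.

How often such an estimate holds was counted on some computed cases of the class; for further cases it may hold less often.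

With the geometries unchanged, a better level, ωB97M-V/def2-TZVP, gives gas-phase reaction energies of +15.9 kcal/mol for the cyclobutyl member and +16.6 kcal/mol for the methoxymethyl member.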